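How much does it matter for the barrier whether this ketene and this aldehyde close their lactone ring trans or cis?

That is a good question to take slowly, and the place to start is the drawing. The ketene is `CC(C)[CH:7]=[C:3]=O`. Its terminal carbon C7 carries one hydrogen and an isopropyl group, and its central carbon C3 carries the ketene oxygen. The aldehyde is `COC(=O)OC[CH:9]=[O:2]`. Its carbonyl carbon C9 carries one hydrogen and a methylene, and that methylene leads through an oxygen to a methyl carbonate group. O2 is the carbonyl oxygen of the aldehyde. Each of the two carbons C7 and C9 therefore brings one group besides its hydrogen: the isopropyl group on C7 and the carbonate-bearing methylene on C9.

Now count what has to change. Two bonds form, C7-C9 and C3-O2. C7-C3 drops to a single bond, and C9-O2 drops to a single bond. Written out with its labels, the step to the trans lactone is `CC(C)[CH:7]=[C:3]=O.COC(=O)OC[CH:9]=[O:2]>>COC(=O)OC[C@H:9]1[C@H:7](C(C)C)[C:3](=O)[O:2]1`. The product is a lactone with a four-membered ring.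

Here is the fork. Both paths make and change exactly these bonds. They go by two names: one ends in the trans lactone `COC(=O)OC[C@@H:9]1[O:2][C:3](=O)[C@H:7]1C(C)C`, the other in the cis lactone `COC(=O)OC[C@H:9]1[O:2][C:3](=O)[C@H:7]1C(C)C`. As drawn, the two products differ in the configuration at C9.

What would one expect from these structures alone? The forecaster pictured the isopropyl group and the carbonate-bearing methylene on the same side in the cis case, in direct contact across the forming C7-C9 bond. The forecaster thought that the trans arrangement would keep the two groups on opposite faces. The forecaster argued that the carbonate would be too far along its tether to reach the ketene carbonyl. It reasoned that the isopropyl group would have no polar feature to engage O2. The forecaster judged that plain repulsion should govern. The forecaster expected that the trans lactone path would have the lower barrier.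

Unless something else is named, an energy here is an electronic energy at ωB97M-V/def2-TZVP on geometries from B3LYP-D3(BJ)/def2-SVP in the gas phase, and a barrier is counted from the separated molecules. The blind forecast that the trans lactone path would have the lower barrier does not hold: the barrier in electronic energy above the separated molecules at ωB97M-V/def2-TZVP//B3LYP-D3(BJ)/def2-SVP in the gas phase on the trans lactone path, 21.4 kcal/mol, and that on the cis lactone path, 21.8 kcal/mol, are about the same.

The gap between the two deserves a sentence of its own: the barrier in electronic energy above the separated molecules at ωB97M-V/def2-TZVP//B3LYP-D3(BJ)/def2-SVP in the gas phase of the cis lactone path and that of the trans lactone path lie 0.4 kcal/mol apart, which counts as about the same. The trans lactone path and the cis lactone path lie too close to name a winner.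

Let us look inside the transition states, where the two ring bonds are being made. For what comes next, bond orders are Wiberg bond orders in the IAO basis and charges are IAO charges, at B3LYP-D3(BJ)/def2-SVP. The transition state is early in both paths.

Take C3-O2, the bond from the aldehyde oxygen to the central carbon of the ketene. C3-O2 stands at 38% of its change in bond order at the transition state of the trans lactone path, and C3-O2 stands at 33% of its change in bond order at the transition state of the cis lactone path. Its partner in the ring is C7-C9, the new carbon-carbon bond. Compare the two bonds on each path in turn. C3-O2 and C7-C9 are about equally far along at the transition state of the trans lactone path, and at the transition state of the cis lactone path, C7-C9 and C3-O2 are about equally far along. The two paths are about the same in the share of its change in bond order that C7-C9 has made, the charge on C3 and the charge on C9, all at the transition state.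

Now the remaining two ring atoms, O2 and C7. The charge on O2 at the transition state of the cis lactone path, -0.46 e, is more negative than that at the transition state of the trans lactone path, -0.42 e. For the ketene end, the calculation finds -0.30 e on C7 at the transition state of the trans lactone path, beside -0.28 e on C7 at the transition state of the cis lactone path.

Finally, look past the transition state to the two lactones. The reaction energy in electronic energy between the separate, relaxed molecules of the two sides at ωB97M-V/def2-TZVP//B3LYP-D3(BJ)/def2-SVP in the gas phase on the cis lactone path, -34.7 kcal/mol, is higher than that on the trans lactone path, -37.7 kcal/mol.

One more pair of barriers remains, from the calculation that supplied the geometries. The barrier in electronic energy above the separated molecules at B3LYP-D3(BJ)/def2-SVP in the gas phase on the trans lactone path, 16.9 kcal/mol, is lower than that on the cis lactone path, 18.0 kcal/mol.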